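`C[CH2:8][OH:1].CC(=O)N(C)[C@@H](C)[CH:4]=[O:7]`

The alcohol carbon C8 carries a methyl group, the hydroxyl oxygen O1 and the hydrogen H8, and O1 carries the hydrogen H1. In the other partner the aldehyde carbon C4 is double-bonded to O7 and joined to a carbon that bears a methyl group and an amide nitrogen, and that nitrogen carries a methyl group and an acetyl group. The reaction as drawn is `C[CH2:8][OH:1].CC(=O)N(C)[C@@H](C)[CH:4]=[O:7]>>C[CH:8]=[O:1].CC(=O)N(C)[C@@H](C)[CH2:4][OH:7]`. As drawn, from left to right, this step is an uncatalysed transfer of two hydrogens from an alcohol to a carbonyl group. Four bonds change in the drawing: H8-C4 and H1-O7 form, while H8-C8 and O1-H1 break.

The forecaster reasoned that H8 would move from C8 to C4 as a hydride-like particle and that H1 would move from O1 to O7 as a proton. The forecaster concluded that both transfers could run through a single transition state with no intermediate, so the path should have one stage. The forecaster argued that no metal or acid would polarise the carbonyl group, and it reasoned that the hydride-like shift would be the expensive part and would set the barrier. The forecaster thought O1-H1 easier to stretch, so the proton transfer should lead and O1-H1 should change before H8-C4. The forecaster reasoned that a nearly thermoneutral exchange would place the transition state in a central position.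

Here the level is B3LYP-D3(BJ)/def2-SVP in the gas phase, energies are told in electronic energy and a barrier is measured from the complex of the two partners, save where something else is named. Bond orders are Wiberg bond orders in the IAO basis and charges are IAO charges. Attention turns to H8 and H1: 3% into the stretch of the path in which the bonds change, the electronic energy at B3LYP-D3(BJ)/def2-SVP in the gas phase stands at 13.9 kcal/mol above the complex of the two partners; H8-C4 is 1.85 Å long (bond order 0.07), H1-O7 is 1.66 Å long (0.10), H8-C8 is 1.11 Å long (0.86), O1-H1 is 0.98 Å long (0.78).

Where along this stretch does the transition state lie? The transition state is reached at 47% of the stretch of the path in which the bonds change. The blind forecast that the transition state would be central holds: early or late is judged here by the bond orders: on average the four forming and breaking bonds have come 48% of their way at the transition state (early under 40%, late over 60%), which makes it central; the place on the way, in per cent of the stretch, is a second measure.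

How high does the saddle point stand? The saddle point carries a barrier of 34.7 kcal/mol above the complex of the two partners, in electronic energy at ωB97M-V/def2-TZVP//B3LYP-D3(BJ)/def2-SVP in the gas phase. The path itself has a barrier of 30.2 kcal/mol above the complex of the two partners, in electronic energy at B3LYP-D3(BJ)/def2-SVP in the gas phase. The blind forecast of 40.0 kcal/mol for the barrier in electronic energy above the complex of the two partners at B3LYP-D3(BJ)/def2-SVP in the gas phase lies 9.8 kcal/mol over the calculated value.

Do H8-C8 and O1-H1 change one after the other? Along the path H8-C8 and O1-H1 change together. How far along are the bonds around H8 and around H1 at the transition state? At the transition state, H8-C8 and H8-C4 are about equally far along, and H1-O7 and O1-H1 are about equally far along at the transition state. Where do H8-C4 and O1-H1 reach the midpoint of their change? H8-C4 reaches half of its change at 47% of the stretch of the path in which the bonds change, and O1-H1 reaches half of its change at 49% of that stretch. Regarding the sequence, the blind forecast that O1-H1 would change before H8-C4 along the path stays open: the calculation does not settle it. The forecast that the path would run in one stage holds: the path runs in one stage.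

Attention returns to H8 and H1: 97% into the stretch of the path in which the bonds change, the electronic energy at B3LYP-D3(BJ)/def2-SVP in the gas phase stands at 10.1 kcal/mol above the complex of the two partners; H8-C4 is 1.10 Å long (bond order 0.89), H1-O7 is 0.98 Å long (0.76), H8-C8 is 1.87 Å long (0.05), O1-H1 is 1.63 Å long (0.11). At 97% of that stretch the path is not yet at its end: the energy there lies 11.1 kcal/mol above the minimum at the product end of the path. The calculation gives a reaction energy that comes to -1.0 kcal/mol between the minima at the two ends of the path, in electronic energy at B3LYP-D3(BJ)/def2-SVP in the gas phase.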